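`N#CC[C:7]#[N+:6][S-:1].C[C:8](C)=[N:4]C1CC1`

Two bonds have to be made and none has to be broken outright: C7-C8 and S1-N4 are the new ones in `N#CC[C:7]#[N+:6][S-:1].C[C:8](C)=[N:4]C1CC1>>C[C:8]1(C)[C:7](CC#N)=[N:6][S:1][N:4]1C1CC1`. As drawn, from left to right, this step is a 1,3-dipolar cycloaddition of a nitrile sulfide to an imine. This way round is one of two ways in which these two partners could add; calculation alone does not settle which way such partners take in an experiment.

Read the left side atom by atom. In the nitrile sulfide, C7 sits in a triple bond to N6, N6 carries a formal plus charge, and S1, at the end of the chain, carries a formal minus charge. C7 also holds a methylene group, and that methylene holds a cyano group. In the imine, C8 holds two methyl groups and a double bond to N4, and N4 holds a cyclopropyl ring. So the two ends of the nitrile sulfide, C7 and S1, are the atoms that have to meet the two ends of the imine double bond, C8 and N4.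

On the right side, C8-N4 drops to a single bond, C7-N6 is drawn double, and the formal charges are gone. S1 ends up bound to N6 and to N4. The two methyl groups stay on C8, the cyclopropyl ring stays on N4, and the side chain with its cyano group stays on C7. The drawn product holds a five-membered ring of two carbons, two nitrogens and one sulfur.

What I want from the calculation is how high the pass is and where on the path its top lies. Unless the sentence names something else, read every energy as electronic energy at B3LYP-D3(BJ)/def2-SVP in the gas phase and every barrier as measured from the complex of the two partners. The charges are IAO charges and the bond orders are of Wiberg's kind, in the IAO basis.

Now walk the path from the left side of the scheme. How far apart are C7 and C8, and S1 and N4, on the way to the top? The point at 26% of the stretch of the path in which the bonds change has an electronic energy at B3LYP-D3(BJ)/def2-SVP in the gas phase of 20.0 kcal/mol above the complex of the two partners, with 2.27 Å for C7-C8 (bond order 0.23), 2.66 Å for S1-N4 (0.18).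

Where does the transition state lie? 33% of the stretch of the path in which the bonds change lies before the transition state. And how high is it? The calculation gives a barrier of 20.5 kcal/mol at B3LYP-D3(BJ)/def2-SVP in the gas phase, in electronic energy, above the complex of the two partners. Beside it stands a barrier of 24.2 kcal/mol at ωB97M-V/def2-TZVP//B3LYP-D3(BJ)/def2-SVP in the gas phase, in electronic energy, above the complex of the two partners. How far have the two forming bonds come at that spot? Early or late is judged here by the bond orders: on average the two forming bonds have come 31% of their way at the transition state (early under 40%, late over 60%), which makes it early; the place on the way, in per cent of the stretch, is a second measure. Along the path the bonds change in one stage.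

The atoms to keep watching are still C7, C8, S1 and N4. Where do those pairs stand at the close of the stretch in which the bonds change? The point at 100% of the stretch of the path in which the bonds change has an electronic energy at B3LYP-D3(BJ)/def2-SVP in the gas phase of 14.6 kcal/mol below the complex of the two partners, with 1.55 Å for C7-C8 (bond order 0.94), 1.98 Å for S1-N4 (0.84). At 100% of that stretch the path is not yet at its end: the energy there lies 7.9 kcal/mol above the minimum at the product end of the path. The step has a -22.5 kcal/mol reaction energy at B3LYP-D3(BJ)/def2-SVP in the gas phase, in electronic energy, between the minima at the two ends of the path. This step's reaction energy is better taken from ωB97M-V/def2-TZVP, which on the same geometries gives -34.9 kcal/mol.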